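Note to self, nitrone plus alkyne, regiochemistry. Start with what is drawn. The nitrone is `c1ccc([N+:9](=[CH2:7])[O-:6])cc1`: C7 is a bare methylene end with two hydrogens, O6 carries the formal negative charge, and N9, between them, carries the formal positive charge and a phenyl ring. The alkyne is `c1cc([C:3]#[CH:5])co1`: C5 is the terminal carbon with its one hydrogen, and C3 is the internal carbon, bonded directly to a furan ring. So one alkyne end is open and the other carries the whole substituent, while the nitrone offers one carbon end and one oxygen end.

That gives a fork with two ways of joining them. The substituted carbon at oxygen path is `c1ccc([N+:9](=[CH2:7])[O-:6])cc1.c1cc([C:3]#[CH:5])co1>>c1ccc([N:9]2[CH2:7][CH:5]=[C:3](c3ccoc3)[O:6]2)cc1`: C7-C5 forms and O6-C3 forms, and the product is `C1=C(c2ccoc2)ON(c2ccccc2)C1`, with the furan-bearing carbon attached to the ring oxygen. The substituted carbon at carbon path is `c1ccc([N+:9](=[CH2:7])[O-:6])cc1.c1cc([C:3]#[CH:5])co1>>c1ccc([N:9]2[CH2:7][C:3](c3ccoc3)=[CH:5][O:6]2)cc1`: C7-C3 forms and O6-C5 forms, and the product is `[CH:5]1=[C:3](c2ccoc2)[CH2:7][N:9](c2ccccc2)[O:6]1`, with the furan-bearing carbon attached to the methylene carbon. Each path makes two new bonds and closes a ring of five atoms. In both, C7-N9 drops to a single bond and C3-C5 drops from a triple to a double bond. The phenyl ring stays on N9 and the furan ring stays on C3 either way.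

From the structures one would expect the furan ring to polarise the triple bond away from itself, and C5 should then carry the large frontier-orbital coefficient. C7 should carry the large coefficient of the dipole. The forecaster reasoned that pairing C7 with C5 would give the good orbital match. The forecaster argued that the oxygen end would be the more open terminus for C3. The forecaster expected that the substituted carbon at oxygen path would have the lower barrier.

Unless the sentence names something else, read every energy as electronic energy at ωB97M-V/def2-TZVP on geometries from B3LYP-D3(BJ)/def2-SVP in the gas phase and every barrier as measured from the separated molecules. On the barriers, the blind forecast that the substituted carbon at oxygen path would have the lower barrier does not hold: the barrier in electronic energy above the separated molecules at ωB97M-V/def2-TZVP//B3LYP-D3(BJ)/def2-SVP in the gas phase on the substituted carbon at carbon path, 11.4 kcal/mol, and that on the substituted carbon at oxygen path, 10.8 kcal/mol, are about the same.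

Now the saddle points themselves. By bond order is meant the Wiberg bond order in the IAO basis, by charge the IAO charge, at B3LYP-D3(BJ)/def2-SVP. In both paths the reacting atoms form a ring of five atoms at the transition state. One saddle point has lengths of 2.15 Å for C7-C5 and 2.38 Å for O6-C3 at the transition state of the substituted carbon at oxygen path, and at the transition state of the substituted carbon at oxygen path, O6-C3 is less advanced than C7-C5. The other has lengths of 2.25 Å for C7-C3 and 2.09 Å for O6-C5 at the transition state of the substituted carbon at carbon path, and at the transition state of the substituted carbon at carbon path, C7-C3 and O6-C5 are about equally far along. As for the position along the path, the transition state is early in both paths.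

Setting the two heights side by side, the barrier in electronic energy above the separated molecules at ωB97M-V/def2-TZVP//B3LYP-D3(BJ)/def2-SVP in the gas phase of the substituted carbon at oxygen path and that of the substituted carbon at carbon path lie 0.6 kcal/mol apart, which counts as about the same. The substituted carbon at oxygen path and the substituted carbon at carbon path lie too close to name a winner.

Next, the charges at the two saddle points, atom by atom. For the methylene end of the nitrone, the charge on C7 at the transition state of the substituted carbon at carbon path, -0.18 e, and that at the transition state of the substituted carbon at oxygen path, -0.19 e, are about the same. For its oxygen end, the charge on O6 at the transition state of the substituted carbon at oxygen path, -0.46 e, is more negative than that at the transition state of the substituted carbon at carbon path, -0.43 e. On the alkyne carbons, one saddle point carries a charge of -0.24 e on C5 at the transition state of the substituted carbon at oxygen path beside a charge of 0.01 e on C3. The other carries a charge of -0.09 e on C3 at the transition state of the substituted carbon at carbon path beside a charge of -0.14 e on C5.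

Now the two ring products: the reaction energy in electronic energy between the separate, relaxed molecules of the two sides at ωB97M-V/def2-TZVP//B3LYP-D3(BJ)/def2-SVP in the gas phase on the substituted carbon at carbon path, -53.1 kcal/mol, is higher than that on the substituted carbon at oxygen path, -54.5 kcal/mol.

Finally, how far the gap hangs on the method: the barrier in electronic energy above the separated molecules at B3LYP-D3(BJ)/def2-SVP in the gas phase on the substituted carbon at oxygen path, 5.1 kcal/mol, is lower than that on the substituted carbon at carbon path, 6.6 kcal/mol.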